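In `[H]/N=[CH:7]\[CH:6]=C.N[NH2:5]>>C=[CH2:6].[H]/N=[CH:7]\[NH:5]N`, H5-C6 and N5-C7 form, and N5-H5 and C7-C6 break. In this step a carbon-hydrogen bond forms, a carbon-nitrogen bond forms, a carbon-carbon bond breaks and a hydrogen-nitrogen bond breaks; the steps of its class, steps that start from two molecules, taken from a public data set and computed anew, all share this pattern of bonds between the same elements. The class takes in which changing bonds share an atom and leaves out all else in a structure; in size the members go up to 10 non-hydrogen atoms. The first reactant, `[H]/N=[CH:7]\[CH:6]=C`, is an open chain of three carbons ending in an imine nitrogen. Its terminal methylene carbon is doubly bonded to C6, C6 is singly bonded to C7, and C7 is doubly bonded to a nitrogen that carries one hydrogen. C6 and C7 each bear one hydrogen as well, and neither carries any further group. The second reactant, `N[NH2:5]`, is hydrazine: two nitrogens joined by a single bond, each with two hydrogens. N5 is one of these nitrogens and H5 is one of the two hydrogens on it, while the other nitrogen is an amino group on N5. Neither reactant carries a formal charge. At the saddle point the reacting atoms H5, N5, C7 and C6 make up a ring of four atoms. New in the products are the bond from C6 to H5 in ethene, `C=C`, and the bond from C7 to N5 in `[H]/N=[CH:7]\[NH:5]N`, where N5 now bears one hydrogen, its amino group and C7. Measured from the separated molecules, the two barriers share one level, B3LYP-D3(BJ)/def2-SVP in the gas phase, which also gave geometries and harmonic frequencies; in this class two molecules meet at the saddle point. The energy that vibrations keep at absolute zero, the zero-point energy, differs between starting point and saddle point: that difference is added to the electronic barrier. This step's barrier is 68.2 kcal/mol in electronic energy and 67.2 kcal/mol with zero-point energy: a correction of -1.0 kcal/mol. 88 steps counted for the class: a median correction of -1.9 kcal/mol, four in five between -2.9 kcal/mol and -0.5 kcal/mol; this step's correction lies inside that range. The rule to carry over: electronic barrier less 1.9 kcal/mol gives the barrier with zero-point energy, within 1.4 kcal/mol for at least four in five counted steps. For this step the median correction gives 66.3 kcal/mol, the computed barrier 67.2 kcal/mol: a gap of 0.9 kcal/mol, inside the margin.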